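`CC(=O)c1ccc([CH2:6][c:5]2[n:9][o:3][c:4](=O)[o:7]2)cc1`

Reading the groups off the drawing: C6 is a methylene carbon with two hydrogens, a benzene ring on one side and the ring carbon C5 on the other, and that benzene ring has an acetyl group para to C6. The step as drawn: `CC(=O)c1ccc([CH2:6][c:5]2[n:9][o:3][c:4](=O)[o:7]2)cc1>>CC(=O)c1ccc([CH2:6][N:9]=[C:5]=[O:7])cc1.O=[C:4]=[O:3]`. As drawn, from left to right, this step is a loss of carbon dioxide from a dioxazolone to an isocyanate (the Lossen type).

The left side is one molecule, `CC(=O)c1ccc([CH2:6][c:5]2[n:9][o:3][c:4](=O)[o:7]2)cc1`. Its heterocycle is a five-membered ring of two carbons and three heteroatoms. Going round from C5, the ring runs N9, O3, C4, O7 and back to C5. C4 also carries a carbonyl oxygen outside the ring, an atom with no label. N9 has no substituent of its own here, only its two ring neighbours, C5 and O3.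

The right side is two molecules. One is `CC(=O)c1ccc([CH2:6][N:9]=[C:5]=[O:7])cc1`, the isocyanate, with the chain C6, N9, C5, O7. The other is `O=[C:4]=[O:3]`, carbon dioxide, built from C4, O3 and the unlabelled oxygen.

Now the bonds. The one new bond is C6-N9: C6 passes from C5 to N9, and C6-C5 breaks. N9-O3 breaks and C4-O7 breaks, and with those two cuts the ring is gone, split into the two product molecules. On the isocyanate side, C5-O7 rises to a double bond. On the carbon dioxide side, O3-C4 rises to a double bond.

Electronic energies in the gas phase are used throughout; reaction energies are differences between the separate, relaxed molecules of the two sides; one set of geometries, optimised at B3LYP-D3(BJ)/def2-SVP, serves both levels. This step's reaction energy reads -42.1 kcal/mol at B3LYP/def2-SVP and -38.8 kcal/mol at B3LYP-D3(BJ)/def2-SVP; the shift is +3.3 kcal/mol. Within the class, over 256 counted steps, the median shift is +3.5 kcal/mol and eight of ten fall between +3.2 kcal/mol and +4.2 kcal/mol; among those counted, this step lies inside that span. On a further step of the class, add 3.5 kcal/mol to its reaction energy at B3LYP/def2-SVP to estimate the one at B3LYP-D3(BJ)/def2-SVP, with a margin of 0.7 kcal/mol (how far that span reaches from its median); it is the shift's spread that the margin measures: how near either level comes to the true value is another matter. This step by the rule: -42.1 kcal/mol plus 3.5 kcal/mol comes to -38.6 kcal/mol, where B3LYP-D3(BJ)/def2-SVP gives -38.8 kcal/mol; the difference, 0.2 kcal/mol, is inside the margin.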